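Here is the problem on the board: `O[CH:3]=[O:7].C/[CH:1]=[C:4](/C)N>>C[C@H:1]1[O:7][C@@H:3](O)[C@@:4]1(C)N`. How high is the barrier, and what are the C4-C3 and C1-O7 distances at the transition state? The saddle point and the energies are the RGD1 data set's: electronic energies at B3LYP-D3/TZVP in the gas phase, each side as the set optimised it, each molecule on its own. The set assigned the saddle point to this reaction with a trained classifier and reports no path followed from it at a DFT level. Bond orders (Wiberg, IAO basis) and IAO charges are ours, at B3LYP-D3(BJ)/def2-SVP on the set's geometries.

We read the structures side by side. One reactant, `O[CH:3]=[O:7]`, holds a carbon-oxygen double bond between C3 and O7, with a hydroxyl group on C3. The other, `C/[CH:1]=[C:4](/C)N`, holds a carbon-carbon double bond between C1 and C4; C4 bears an amino group and a methyl group, and C1 bears a methyl group. In the product, `C[C@H:1]1[O:7][C@@H:3](O)[C@@:4]1(C)N`, these four atoms sit in one ring of four. Two bonds form: C4-C3 forms and C1-O7 forms. C4-C1 drops to a single bond, and C3-O7 drops to a single bond. The reacting atoms form a ring of four atoms at the transition state.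

What do the two new contacts look like at the saddle point? The optimised structure has C4-C3 at 1.85 Å and C1-O7 at 2.13 Å at the transition state. Which of the two has come further in bond order? On that question, at the transition state, C4-C3 is further along than C1-O7, because the bond order of C4-C3 at the transition state, 0.52, is larger than that of C1-O7, 0.31. Where does the saddle point stand between the two sides? By the computed bond orders, on average the two forming bonds stand at 45% of their change in bond order at the transition state, and the transition state is central.

How high is the climb? The calculation gives a 56.6 kcal/mol barrier above the separate reactants. How do the two sides compare in energy? The result is an 8.1 kcal/mol reaction energy. For the way back we have a reverse barrier of 48.6 kcal/mol above the product.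

The answer: a barrier of 56.6 kcal/mol above the separate reactants at B3LYP-D3/TZVP; C4-C3 at 1.85 Å and C1-O7 at 2.13 Å at the transition state.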